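Reacting atoms and what sits on them, as drawn in `CC(=O)Oc1cccc([C:5]#[N+:2][S-:4])c1.Cl[C:1]#[CH:9]>>CC(=O)Oc1cccc(-[c:5]2[n:2][s:4][cH:9][c:1]2Cl)c1`: C5 carries a benzene ring, and that ring holds an acetate ester group, bound through its oxygen, meta to C5. C5 is triple-bonded to N2, which has a formal plus charge. N2 is singly bonded to S4, which has a formal minus charge and carries no other group. The other molecule is a two-carbon alkyne: C1 bears a chlorine atom, C9 bears a hydrogen atom, and C1 and C9 are joined by a triple bond. The step drawn here, read from left to right, is a 1,3-dipolar cycloaddition of a nitrile sulfide to an alkyne.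

The three-atom unit C5, N2, S4 supplies its two ends, C5 and S4, and the alkyne supplies C1 and C9. Two bonds form: C5-C1 and S4-C9. The pairing is fixed by the drawing: the aryl-bearing carbon C5 joins the chlorine-bearing carbon C1, and the sulfur S4 joins the hydrogen-bearing carbon C9. No atom leaves, and every atom of both molecules is present in the product. C5-N2 and C1-C9 are both triple bonds on the left of the drawing, and neither is a triple bond on the right. The ester group and its benzene ring are drawn the same on both sides.

The product has a new five-membered ring containing one nitrogen, one sulfur and three carbons. In that ring C5 bears the aryl group, C1 the chlorine and C9 the hydrogen, while N2 and S4 carry no formal charge.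

Counted from the separated molecules: electronic energies, gas phase, geometries from B3LYP-D3(BJ)/def2-SVP throughout. From B3LYP-D3(BJ)/def2-SVP to B3LYP-D3(BJ)/def2-TZVP this step's barrier goes from 8.0 kcal/mol to 10.3 kcal/mol: by +2.3 kcal/mol. In its class, 298 steps computed alike, the same change comes to +2.4 kcal/mol in the median and to between +1.8 kcal/mol and +3.4 kcal/mol in eight of ten: this step lies inside that span. In eight of ten or more of these steps the class's median, added to the barrier at B3LYP-D3(BJ)/def2-SVP, gave the barrier at B3LYP-D3(BJ)/def2-TZVP to within 1.0 kcal/mol: on a next step of the class computed alike allow for that much. Tried on this step: 10.4 kcal/mol expected, 10.3 kcal/mol found at B3LYP-D3(BJ)/def2-TZVP: off by 0.1 kcal/mol, inside the allowance.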